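Which bonds are made and broken in `[BH3-:4][NH3+:6].FC(F)(F)[C:5](c1ccccc1Cl)=[O:3]>>[BH2:4][NH2:6].FC(F)(F)[C@@H:5](c1ccccc1Cl)[OH:3]`, and what sits at the reacting atoms? The step drawn here, read from left to right, is a transfer of two hydrogens from an amine borane to a carbonyl group.

Two bonds have to be made, H6-O3 and H4-C5, and two have to be broken, H6-N6 and B4-H4. C5-O3 drops to a single bond. The molecule that gives up both hydrogens is `[BH3-:4][NH3+:6]`. In it, boron atom B4 is bonded to nitrogen atom N6, and each of these atoms carries three hydrogens. B4 bears a formal negative charge and N6 a formal positive charge. H4 is one of the three hydrogens on B4, and H6 is one of the three hydrogens on N6, so the two hydrogens that leave stand on neighbouring atoms.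

The molecule that takes them up is `[O:3]=[C:5](c1ccccc1Cl)C(F)(F)F`. C5 is its carbonyl carbon and O3 its carbonyl oxygen. Besides O3, C5 bears a trifluoromethyl group and a benzene ring, and that ring has a chlorine atom on the carbon next to the one bonded to C5. Neither C5 nor O3 bears a hydrogen in this molecule. The hydrogen from nitrogen goes to oxygen, and the hydrogen from boron goes to carbon.

The alcohol `[OH:3][C@H:5](c1ccccc1Cl)C(F)(F)F` has a new hydroxyl group at O3, and C5 now bears four different groups, drawn with one configuration: the former H4, O3, the trifluoromethyl group and the chlorinated ring. In the second product, `[BH2:4][NH2:6]`, B4 and N6 each keep two hydrogens and bear no formal charge.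

On geometries from B3LYP-D3(BJ)/def2-SVP throughout: electronic energies in the gas phase, with barriers from the complex of the two partners. The two molecules first bind to a complex that lies 13.0 kcal/mol below them at B3LYP-D3(BJ)/def2-SVP; the saddle point lies above that complex and 6.4 kcal/mol below the separated molecules: hence the barriers here count from the complex. Keep basis-set superposition in mind: with a double-zeta basis, partners that sit close use each other's basis functions, so the complex and the saddle point both come out a few kcal/mol too low relative to the separated molecules. This step's barrier is 6.6 kcal/mol at B3LYP-D3(BJ)/def2-SVP and 9.2 kcal/mol at ωB97M-V/def2-TZVP: it moves by +2.6 kcal/mol. Of its class 155 steps are computed alike: for them that move has a median of +3.4 kcal/mol, and eight of ten lie between +2.4 kcal/mol and +4.3 kcal/mol: this step lies inside that span. The barrier at B3LYP-D3(BJ)/def2-SVP with the class's median added came within 1.0 kcal/mol of the barrier at ωB97M-V/def2-TZVP in eight of ten or more of these steps: allow for as much on a next step of the class. For this step the sum is 10.0 kcal/mol and the barrier at ωB97M-V/def2-TZVP 9.2 kcal/mol: 0.8 kcal/mol apart, within the allowance; with nothing added the two barriers lie 2.6 kcal/mol apart; this step is one of the 155 steps counted.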